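The forecaster thought first of a ring contraction, and I follow it before I look at any number. I start with `C=[C:3]1C[C:5](N)=[N:8][N:9]1N`, a five-membered ring. I want to reach `C=[C:3]1C[C:5]1(N)/[N:8]=[N:9]/N`, where a three-membered ring remains. C3 carries the exocyclic methylene group. N9 carries an amino group, and C5 carries another. I commit to the bookkeeping. N9-C3 breaks. C5-C3 forms. On the drawing C5-N8 drops to a single bond. N9-N8 rises to a double bond.

Now the forecaster's reasoning. The forecaster reasoned that the methylene group on C3 would spread out whatever character develops there, which is mistaken because C3 is vinylic and its bond to N9 is orthogonal to the π bond, and from that premise it reasoned that the loosening of the old bond should be cheaper. The forecaster thought the two amino groups would help the nitrogen end let the carbon go. Against that, it expected a price for the conjugation that would be given up. It expected a further price for building the small ring. The forecaster argued that the two carbons would need much distortion to meet. From these costs it expected a product above the reactant in energy, and it inferred that the saddle point should look like the product. For the geometry, the forecaster pictured a new carbon-carbon contact that would still be long but engaged. The forecaster pictured the old bond as stretched by a like amount. Both changes should go on side by side, it thought.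

I move to the calculation, geometry before energy. The reacting atoms close a ring of four atoms at the saddle point. The old bond starts from an N9-C3 distance of 1.41 Å at the reactant end of the path. I look at the new bond, and the optimised structure has a C5-C3 distance of 2.11 Å at the transition state. The forecast of 2.12 Å for C5-C3 came out 0.01 Å too long, which counts as a hit. I take the other bond next, and I find an N9-C3 distance of 2.48 Å. On that distance, the forecast of 2.02 Å for N9-C3 came out 0.46 Å too short.

How high is the climb? I fix the convention before I go on: unless something else is named, an energy here is an electronic energy at ωB97M-V/def2-TZVP on geometries from B3LYP-D3(BJ)/def2-SVP in the gas phase, and a barrier is counted from the minimum at the reactant end of the path. The calculation gives a barrier of 83.3 kcal/mol in electronic energy above the minimum at the reactant end of the path at ωB97M-V/def2-TZVP//B3LYP-D3(BJ)/def2-SVP in the gas phase. The blind forecast of 40.0 kcal/mol for the barrier in electronic energy above the minimum at the reactant end of the path at ωB97M-V/def2-TZVP//B3LYP-D3(BJ)/def2-SVP in the gas phase came out 43.3 kcal/mol too low. The two ends of the path are separated by a 36.4 kcal/mol reaction energy in electronic energy between the minima at the two ends of the path at ωB97M-V/def2-TZVP//B3LYP-D3(BJ)/def2-SVP in the gas phase.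

How far have the bonds come at the top? A word on definitions: the charges are IAO charges and the bond orders are of Wiberg's kind, in the IAO basis, at B3LYP-D3(BJ)/def2-SVP. For the new bond, C5-C3 has made 37% of its change in bond order at the transition state. For the old one, N9-C3 has made 79% of its change in bond order. So the breaking runs ahead of the forming, against the forecaster's guess that the two would go on side by side. I note that the two forming and breaking bonds have made 58% of their change in bond order on average. As to where the saddle point lies, the blind forecast that the transition state would be late does not hold: this is a central transition state.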